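`C[Si](C)(C)[N:3]=[N+:5]=[N-:7].COC(=O)[CH:6]=[CH2:9]`

Notes to self, azide pair. Same in both reactions: the azide `C[Si](C)(C)[N:3]=[N+:5]=[N-:7]` meets a terminal alkene, N3 bonds to the methylene end C9, and N7 bonds to the substituted carbon C6. N3-C9 and N7-C6 form, C9-C6 and N3-N5 drop to single bonds, and a five-membered ring closes, with the silyl group staying on N3.

The one change is the group on C6: methoxycarbonyl in `[CH2:9]=[CH:6]C(=O)OC`, methoxymethyl in `[CH2:9]=[CH:6]COC`. That group stands directly on an atom that gains a bond, and C9 is its neighbour across the alkene.

Open questions. How high is each barrier? What charge sits on the reacting atoms? How far have the new bonds come, how evenly, and where does each step end?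

Energies now: the level is ωB97M-V/def2-TZVP//B3LYP-D3(BJ)/def2-SVP in the gas phase and the energies are given in electronic energy, unless something else is named; a barrier is counted from the separated molecules. In the calculation, going from the methoxymethyl member to the methoxycarbonyl member lowers the barrier in electronic energy above the separated molecules at ωB97M-V/def2-TZVP//B3LYP-D3(BJ)/def2-SVP in the gas phase by 5.0 kcal/mol, from 22.3 kcal/mol to 17.3 kcal/mol.

On to the two transition states, where the charges are IAO charges and the bond orders are of Wiberg's kind, in the IAO basis, at B3LYP-D3(BJ)/def2-SVP. The group sits on C6, and the bond to ask about here is N7-C6. At its carbon end, the charge on C6 at the transition state of the methoxymethyl member, -0.16 e, is more positive than that at the transition state of the methoxycarbonyl member, -0.22 e. At its nitrogen end, the charge on N7 at the transition state of the methoxymethyl member, -0.20 e, is more negative than that at the transition state of the methoxycarbonyl member, -0.17 e.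

Then the other new bond, N3-C9. At its carbon end, the charge on C9 at the transition state of the methoxymethyl member, -0.25 e, is more negative than that at the transition state of the methoxycarbonyl member, -0.21 e. Its nitrogen end shows a charge of -0.43 e on N3 at the transition state of the methoxymethyl member and a charge of -0.41 e on N3 at the transition state of the methoxycarbonyl member.

How far have the two new bonds come? Computed, the mean share of their change in bond order that the two forming bonds have made at the transition state of the methoxymethyl member, 38%, and that at the transition state of the methoxycarbonyl member, 41%, are about the same. And how evenly do they change? Here the synchronicity at the transition state of the methoxycarbonyl member, 0.86, is smaller than that at the transition state of the methoxymethyl member, 1.00. Placing each saddle point along its path, the transition state of the methoxymethyl member is early, while the transition state of the methoxycarbonyl member is central.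

Where does each step end? For the closed rings, the reaction energy in electronic energy between the separate, relaxed molecules of the two sides at ωB97M-V/def2-TZVP//B3LYP-D3(BJ)/def2-SVP in the gas phase for the methoxycarbonyl member, -21.7 kcal/mol, is higher than that for the methoxymethyl member, -25.3 kcal/mol.

The two barriers can also be read at the level used for the geometries: the barrier in electronic energy above the separated molecules at B3LYP-D3(BJ)/def2-SVP in the gas phase for the methoxymethyl member, 16.6 kcal/mol, is higher than that for the methoxycarbonyl member, 11.8 kcal/mol.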